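Let me start from the drawing: `COC(=O)[C:7]1=[C:2](C(=O)N(C)C)[N:5](C)[C:6](=[O:10])[C:9]1=[O:8]>>COC(=O)[C:7](/[C:2](C(=O)N(C)C)=[N:5]/C)=[C:9]=[O:8].[C-:6]#[O+:10]`. I read the ring. It has five atoms: C7, C2, N5, C6 and C9. N5 carries a methyl group. C2 carries the dimethylamide group, and C7 carries the methyl ester group. A double bond joins C7 and C2. C6 and C9 are neighbouring ring carbonyl carbons, with O10 on C6 and O8 on C9. C6 stands between N5 and C9, so both of its ring bonds are the ones marked to go.

As drawn, from left to right, this step is a loss of carbon monoxide from a pyrrole-2,3-dione to an imidoylketene.

Now I track the bonds. N5-C6 breaks. C6-C9 breaks. That makes two bonds lost, and C6 leaves with O10 as `[C-]#[O+]`. N5-C2 rises to a double bond. C7-C2 drops to a single bond. C9-C7 rises to a double bond. The ring is gone in `C/[N:5]=[C:2](\C(=O)N(C)C)[C:7](=[C:9]=[O:8])C(=O)OC`. N5 still bears its methyl group, C2 still bears the dimethylamide group, C7 still bears the ester group, and C9 is still bonded to O8.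

That settles what the drawing can tell me. The energy I cannot read off. How high is the saddle point between these two ends? Is that height a single number, or does it move with the level of theory on one fixed set of geometries? And where does the step end?

I fix the convention before I quote anything: unless something else is named, an energy here is an electronic energy at ωB97M-V/def2-TZVP on geometries from B3LYP-D3(BJ)/def2-SVP in the gas phase, and a barrier is counted from the reactant at its lowest located minimum. For this step the calculation has a barrier in electronic energy above the reactant at its lowest located minimum at ωB97M-V/def2-TZVP//B3LYP-D3(BJ)/def2-SVP in the gas phase that comes to 40.6 kcal/mol.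

Is that the barrier, full stop? I hold the structures still and swap only the energy method. With the saddle point and the minima on both sides kept as optimised at B3LYP-D3(BJ)/def2-SVP, the barrier in electronic energy above the reactant at its lowest located minimum in the gas phase comes to 44.0 kcal/mol at B3LYP-D3(BJ)/def2-SVP, 39.9 kcal/mol at M06-2X/6-311+G(d,p), 47.2 kcal/mol at PBE0-D3(BJ)/def2-TZVP, 44.7 kcal/mol at ωB97X-D/def2-TZVP and 40.6 kcal/mol at ωB97M-V/def2-TZVP.

Now I take the shifts one at a time, each against the level that produced the geometries. Set against B3LYP-D3(BJ)/def2-SVP, M06-2X/6-311+G(d,p)//B3LYP-D3(BJ)/def2-SVP lowers the barrier, counted from the reactant at its lowest located minimum, by 4.1 kcal/mol, both in electronic energy in the gas phase. I move on to the next one. Set against B3LYP-D3(BJ)/def2-SVP, PBE0-D3(BJ)/def2-TZVP//B3LYP-D3(BJ)/def2-SVP raises the barrier, counted from the reactant at its lowest located minimum, by 3.2 kcal/mol, both in electronic energy in the gas phase. One shift remains. Set against B3LYP-D3(BJ)/def2-SVP, ωB97X-D/def2-TZVP//B3LYP-D3(BJ)/def2-SVP moves the barrier, counted from the reactant at its lowest located minimum, by 0.7 kcal/mol, which counts as about the same, both in electronic energy in the gas phase.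

Where does the step lead? The path ends on a reaction energy in electronic energy between the minima at the two ends of the path at B3LYP-D3(BJ)/def2-SVP in the gas phase that comes to 34.4 kcal/mol. The step shows a reaction energy in electronic energy between the minima at the two ends of the path at ωB97M-V/def2-TZVP//B3LYP-D3(BJ)/def2-SVP in the gas phase that comes to 24.9 kcal/mol.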